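`C/[N:7]=[N+:8](\C)[N-:5]C(=O)C(F)(F)F.Br[C:6]#[CH:2]>>C[N:7]1[N:8](C)[N:5](C(=O)C(F)(F)F)[C:6](Br)=[CH:2]1`

`CN(C)C(=O)[N-:5]/[N+:8](C)=[N:7]/C.Br[C:6]#[CH:2]>>CN(C)C(=O)[N:5]1[N:8](C)[N:7](C)[CH:2]=[C:6]1Br`

The pair shown is made of two reactions of a single class: from left to right as drawn, a 1,3-dipolar cycloaddition of an azimine to an alkyne each time.

The trifluoroacetyl member and the dimethylcarbamoyl member share one alkyne and one open chain of three nitrogens. On the left-hand side of each stand two separate molecules. One is the alkyne, with bromine on C6 and hydrogen on C2. The other is the chain of N7, N8 and N5, with a methyl group on N7 and another on N8, a formal positive charge on N8 and a formal negative charge on N5. On the right-hand side stands a single neutral molecule with a five-membered ring of N7, N8, N5, C6 and C2. Two bonds form: N7-C2 and N5-C6. N7-N8 drops to a single bond, and C2-C6 drops from a triple bond to a double bond.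

The one group that differs stands on N5: a trifluoroacetyl group in the trifluoroacetyl member, a dimethylcarbamoyl group in the dimethylcarbamoyl member. On the left-hand side its carbonyl carbon is bonded directly to N5, an atom whose bonds change. On the right-hand side it is bonded to the same atom, now a ring nitrogen between N8 and C6. The three fluorines and the two methyl groups of the dimethylamino end sit further off, one atom beyond the carbonyl carbon.

Only the kind of energy changes; level and medium stay B3LYP-D3(BJ)/def2-SVP and the gas phase; either member's reaction energy is a difference between the separate, relaxed molecules of the two sides: right-hand side less left-hand side; the four numbers rest on the structures optimised at B3LYP-D3(BJ)/def2-SVP, on which the harmonic frequencies are computed at the same level; a difference of 1.0 kcal/mol or less is too close to call; above that, the lower reaction energy is the more negative or less positive one; zero-point correction means adding, for each molecule, the energy that its harmonic vibrations keep at absolute zero.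

In electronic energy the trifluoroacetyl member shows a reaction energy of -65.5 kcal/mol, the dimethylcarbamoyl member one of -62.6 kcal/mol; the two differ by 2.9 kcal/mol, with the trifluoroacetyl member the lower.

The trifluoroacetyl member's reaction energy in the zero-point-corrected energy amounts to -61.6 kcal/mol, the dimethylcarbamoyl member's to -58.7 kcal/mol: a difference of 2.9 kcal/mol, and the trifluoroacetyl member lies lower.

On paper, the dimethylcarbamoyl member's reaction forwards and the trifluoroacetyl member's backwards add up to an exchange, whose energy is the dimethylcarbamoyl member's reaction energy less the trifluoroacetyl member's.

From electronic energy to the zero-point-corrected energy, +3.9 kcal/mol is the shift of the trifluoroacetyl member's reaction energy and +3.9 kcal/mol that of the dimethylcarbamoyl member's; the difference is +2.9 kcal/mol both times: unchanged to the tenth.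

From 377 reactions of this class 570 pairs were formed and counted: the median shift of a reaction energy is 4.0 kcal/mol in size, the median change of a difference 0.2 kcal/mol; eight in ten differences change by 0.4 kcal/mol or less; a lower member is named in electronic energy in 447 pairs; in the zero-point-corrected energy that member stays lower in 431, gives way in none, and the call is too close in 16; this pair is part of that count.

Looking ahead to the next pair of this class, the difference in electronic energy serves as the estimate in the zero-point-corrected energy, to within 0.4 kcal/mol eight times out of ten; of the 447 ranked pairs the ranking survives in 431; single reaction energies are shifted at least twice as much, 4.0 kcal/mol against 0.2 kcal/mol in the median; agreement between the two settings is counted; the accuracy of the harmonic treatment is a separate matter.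

The rule holds exactly here: the difference is the same to the tenth at both settings; in electronic energy as in the zero-point-corrected energy, the lower reaction energy belongs to the trifluoroacetyl member.

How often such an estimate holds was counted on some computed cases of the class; for further cases it may hold less often.

On the same geometries the more reliable ωB97M-V/def2-TZVP gives electronic reaction energies of -62.8 kcal/mol for the trifluoroacetyl member and -62.3 kcal/mol for the dimethylcarbamoyl member. By those values the two reaction energies are too close to rank. With zero-point energy, by the same corrections as above, they become -58.9 kcal/mol for the trifluoroacetyl member and -58.4 kcal/mol for the dimethylcarbamoyl member, so there the two reaction energies are too close to rank.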